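Bonds to make and break in `C[C-:1]([N+:4](c1ccoc1)=[CH2:9])/[CH:6]=[C:7](/C)[CH3:3]>>C/[C:1]([N:4](c1ccoc1)[CH3:9])=[CH:6]/[C:7](C)=[CH2:3]`: H3-C9 forms and H3-C3 breaks. The step drawn here, read from left to right, is a [1,6] shift of hydrogen from a methyl group, cis to the dipole on the far carbon of the vinyl group, to the methylene end of a vinyl azomethine ylide, giving an N-methyl-1-aminodiene. Reading the left side atom by atom: N4 carries a formal plus charge and a double bond to C9. C1, bonded to N4, carries a formal minus charge, a methyl group and the link to C6. C6 is double-bonded to C7, and C7 holds two methyl groups, one of them made up of C3 with H3 on it. The five-membered ring with its oxygen is drawn alike on both sides.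

On the right both formal charges are gone. C3-C7 rises to a double bond and C6-C1 rises to a double bond. C7-C6 drops to a single bond and N4-C9 drops to a single bond. C9 ends up as a methyl group on N4, and C3 as a methylene end.

The saddle point and the minima on both sides were optimised at B3LYP-D3(BJ)/def2-SVP, and every other level in these notes is a single point on those structures. How high does the saddle point stand above the reactant? What reaction energy separates the two ends? How far do these numbers differ from level to level?

Convention for these notes: energies are given in electronic energy at B3LYP-D3(BJ)/def2-SVP in the gas phase and a barrier is counted from the reactant at its lowest located minimum, unless something else is named. Start with the level of the geometry itself. The transfer of H3 from C3 to C9 faces a barrier that comes to 5.2 kcal/mol in electronic energy above the reactant at its lowest located minimum at B3LYP-D3(BJ)/def2-SVP in the gas phase. Between the two ends the calculation finds a -25.5 kcal/mol reaction energy in electronic energy between the reactant and the product, each at its lowest located minimum at B3LYP-D3(BJ)/def2-SVP in the gas phase.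

Same basis set next, with B3LYP/def2-SVP on the same geometries. Here the transfer carries a barrier that comes to 4.3 kcal/mol in electronic energy above the reactant at its lowest located minimum at B3LYP/def2-SVP//B3LYP-D3(BJ)/def2-SVP in the gas phase. The two ends are separated by a -26.5 kcal/mol reaction energy in electronic energy between the reactant and the product, each at its lowest located minimum at B3LYP/def2-SVP//B3LYP-D3(BJ)/def2-SVP in the gas phase. Going from B3LYP-D3(BJ)/def2-SVP to B3LYP/def2-SVP//B3LYP-D3(BJ)/def2-SVP, in electronic energy in the gas phase, moves the barrier, counted from the reactant at its lowest located minimum, by 0.9 kcal/mol: the two values count as about the same.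

Then the basis set changes, with B3LYP-D3(BJ)/def2-TZVP on the same geometries. What does the saddle point come to there? On those geometries the transfer meets a barrier that comes to 6.9 kcal/mol in electronic energy above the reactant at its lowest located minimum at B3LYP-D3(BJ)/def2-TZVP//B3LYP-D3(BJ)/def2-SVP in the gas phase. For the two ends there is a -25.3 kcal/mol reaction energy in electronic energy between the reactant and the product, each at its lowest located minimum at B3LYP-D3(BJ)/def2-TZVP//B3LYP-D3(BJ)/def2-SVP in the gas phase. Going from B3LYP-D3(BJ)/def2-SVP to B3LYP-D3(BJ)/def2-TZVP//B3LYP-D3(BJ)/def2-SVP, in electronic energy in the gas phase, raises the barrier, counted from the reactant at its lowest located minimum, by 1.7 kcal/mol.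

Then a second functional on that basis set, PBE0-D3(BJ)/def2-TZVP. The transfer comes out with a barrier that comes to 5.1 kcal/mol in electronic energy above the reactant at its lowest located minimum at PBE0-D3(BJ)/def2-TZVP//B3LYP-D3(BJ)/def2-SVP in the gas phase. The two ends come out with a -25.0 kcal/mol reaction energy in electronic energy between the reactant and the product, each at its lowest located minimum at PBE0-D3(BJ)/def2-TZVP//B3LYP-D3(BJ)/def2-SVP in the gas phase. Going from B3LYP-D3(BJ)/def2-SVP to PBE0-D3(BJ)/def2-TZVP//B3LYP-D3(BJ)/def2-SVP, in electronic energy in the gas phase, moves the barrier, counted from the reactant at its lowest located minimum, by 0.1 kcal/mol: the two values count as about the same.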